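`O=[C:3]=[CH:7]/[CH:1]=[C:8](/c1ccco1)[CH:2]=[CH2:5]`

A furan ring and a vinyl group both sit on C8, and the ketene oxygen sits on C3, at the other end of the chain: `O=[C:3]=[CH:7]/[CH:1]=[C:8](/c1ccco1)[CH:2]=[CH2:5]>>O=[C:3]1[CH2:5][CH:2]=[C:8](c2ccco2)[CH:1]=[CH:7]1`. Walk along the reactant, `[CH2:5]=[CH:2]/[C:8](=[CH:1]\[CH:7]=[C:3]=O)c1ccco1`, from that oxygen. C3 is the ketene carbon, double-bonded to the oxygen and to C7. C7 carries one hydrogen and a single bond to C1. C1 carries one hydrogen and a double bond to C8. C8 bears no hydrogen: it holds the furan ring, joined through the ring carbon next to the furan oxygen, and a single bond to C2. C2 carries one hydrogen and a double bond to C5, and C5 is a methylene end. As drawn, the double bond between C1 and C8 keeps C7 and C2 on the same side. So this is one open chain of alternating double and single bonds, with the ketene at one end and the methylene at the other.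

The product, `O=[C:3]1[CH:7]=[CH:1][C:8](c2ccco2)=[CH:2][CH2:5]1`, is a ring of six carbons: C3, C5, C2, C8, C1 and C7. C3 now sits in a ketone and is bonded to C5 and C7. C5 keeps its two hydrogens and stands between C3 and C2 as a ring methylene. C7 is doubly bonded to C1, C2 is doubly bonded to C8, and the furan ring stays on C8, untouched. No hydrogen changes its place anywhere. The two ends of the chain have joined, then: one bond forms in this step and none breaks, and the double bonds of the chain shift along it. How high is the barrier to this ring closure?

Each number in a solvent rests on single points at the gas-phase geometries, in electronic energy at B3LYP-D3(BJ)/def2-SVP, and is set against the gas phase; the barrier is counted from the minimum at the reactant end of the path; up to 0.5 kcal/mol counts as about the same. The calculation gives this ring closure a barrier of 7.0 kcal/mol in the gas phase. With the conductor-like model, acetonitrile lowers the barrier by 0.2 kcal/mol; toluene lowers it by 0.1 kcal/mol: both count as about the same as in the gas phase. With SMD, acetonitrile lowers the barrier by 0.4 kcal/mol; toluene lowers it by 0.4 kcal/mol: both count as about the same as in the gas phase. Which of the two continuum models is used, the conductor-like one or SMD, moves the barrier by no more than 0.5 kcal/mol for either solvent.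

Charges are IAO charges. The labelled atoms are the carbons of that chain, C3, C7, C1, C8, C2 and C5, and at them C3-C5 forms, C7-C1 rises to a double bond, C8-C2 rises to a double bond, C3-C7 drops to a single bond, C1-C8 drops to a single bond and C2-C5 drops to a single bond. Signs aside, the labelled atoms bear 0.12 e less charge at the transition state than at the reactant end of the path. Of every 100 steps computed alike whose labelled atoms bear over 0.10 e less charge, signs aside, at the transition state, acetonitrile in the conductor-like model lowers the barrier in 31, leaves it about the same in 35 and raises it in 34: this step is one of the 35 with about the same barrier; in SMD acetonitrile leaves this step's barrier about the same.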